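Exam question: trace the reaction `CC(=O)/[CH:3]=[S+:5]/[O-:4].FC(F)(F)[C:9]#[CH:1]>>CC(=O)[C@@H:3]1[S:5][O:4][CH:1]=[C:9]1C(F)(F)F` along its path, from the reactant end to the product end, and give the position of the transition state and the height of the barrier.

At the reactant end of the path stand the sulfine `CC(=O)/[CH:3]=[S+:5]/[O-:4]` and the alkyne `[CH:1]#[C:9]C(F)(F)F`. In the sulfine, C3 carries the acetyl group and one hydrogen and is double-bonded to S5, and S5 is bonded to O4. C3 and O4 are the two ends of this three-atom chain, with S5 between them. In the alkyne, C9 carries the trifluoromethyl group, C1 carries a hydrogen, and the two are joined by a triple bond. As drawn, from left to right, this step is a 1,3-dipolar cycloaddition of a sulfine (a thiocarbonyl oxide) to an alkyne. This sulfine has two forms, and this step starts from the one with the larger group on carbon across from the oxygen; its barrier and reaction energy count from that form alone.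

Bond orders are Wiberg bond orders in the IAO basis. Two bonds form, C3-C9 and O4-C1. C3-S5 drops to a single bond. C9-C1 is a triple bond in the alkyne and a double bond in the product `CC(=O)[C@@H:3]1[S:5][O:4][CH:1]=[C:9]1C(F)(F)F`. The ring of that product holds five atoms: the sulfine supplies C3, S5 and O4, and the alkyne supplies C9 and C1. The acetyl group and the hydrogen stay on C3, the trifluoromethyl group stays on C9, and the hydrogen stays on C1.

Unless something else is named, barriers are counted from the complex of the two partners and given in electronic energy, in the gas phase, at B3LYP-D3(BJ)/def2-SVP. The atoms to look at are C3 and C9 on one side of the ring, O4 and C1 on the other. How far apart do these pairs stand near the start of the stretch, and at what energy? The point at 2% of the stretch of the path in which the bonds change has an electronic energy at B3LYP-D3(BJ)/def2-SVP in the gas phase of 7.7 kcal/mol above the complex of the two partners, with 2.70 Å for C3-C9 (bond order 0.06), 2.43 Å for O4-C1 (0.08).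

Where does the transition state lie? The transition state lies at 39% of the stretch of the path in which the bonds change. How high does it stand? The calculation gives a 16.0 kcal/mol barrier in electronic energy above the complex of the two partners at B3LYP-D3(BJ)/def2-SVP in the gas phase. Beside it stands a 23.7 kcal/mol barrier in electronic energy above the complex of the two partners at ωB97M-V/def2-TZVP//B3LYP-D3(BJ)/def2-SVP in the gas phase. How far have C3-C9 and O4-C1 come at the transition state? The two forming bonds have made 30% of their change in bond order at the transition state, on average: by that measure (under 40% early, over 60% late) it is early; where it lies on the way, in per cent of the stretch, is another measure. Along the path the bonds change in one stage.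

On the far side of the barrier, the bonds to read are again C3-C9 and O4-C1. The point at 97% of the stretch of the path in which the bonds change has an electronic energy at B3LYP-D3(BJ)/def2-SVP in the gas phase of 40.2 kcal/mol below the complex of the two partners, with 1.68 Å for C3-C9 (bond order 0.92), 1.38 Å for O4-C1 (1.08). The point at 97% of that stretch is not the path's end: its energy stands 21.1 kcal/mol above the minimum at the product end of the path. The step has a reaction energy of -61.3 kcal/mol in electronic energy between the minima at the two ends of the path at B3LYP-D3(BJ)/def2-SVP in the gas phase. Oxidised sulfur needs a larger basis than def2-SVP. With the geometries unchanged, a better level, ωB97M-V/def2-TZVP, gives this step a reaction energy of -52.8 kcal/mol.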